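The bonds at issue in `[CH:5]#[N+:8][NH-:9].Fc1cc(F)cc([C:4]#[N:3])c1>>Fc1cc(F)cc(-[c:4]2[nH:9][n:8][cH:5][n:3]2)c1` are C5-N3 and N9-C4, which both form, and none breaks outright. Each new link joins one molecule to the other. As drawn, from left to right, this step is a 1,3-dipolar cycloaddition of a nitrile imine to a nitrile. Partner A is `[CH:5]#[N+:8][NH-:9]`, which bears C5, N8 and N9, and partner B is `[N:3]#[C:4]c1cc(F)cc(F)c1`, which bears N3 and C4. N8 stands between C5 and N9 in partner A, while N3 and C4 are the two atoms of the cyano group in partner B. C5 and N9 each carry a hydrogen, and C4 bears a phenyl ring with two fluorine atoms. The product holds a five-membered ring of C4, N9, N8, C5 and N3.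

What does the saddle point between these structures look like, what does each partner pay to reach it, and how high is the climb? The saddle point has a single imaginary frequency of 371i cm-1, and its reacting atoms form a ring of five. In the optimised structure, the forming bonds stand with C5-N3 at 2.09 Å and N9-C4 at 2.35 Å at the transition state. Bond orders are Wiberg bond orders in the IAO basis, at B3LYP-D3(BJ)/def2-SVP. How far has each new bond come? C5-N3 has made 21% of its change in bond order at the transition state, and N9-C4 has made 15% of its change in bond order. The calculation also assigns a synchronicity of 0.82 at the transition state. What is left of the bonding within the partners? The same structure carries an N8-N9 bond order of 1.44 at the transition state, a C5-N8 bond order of 2.11 and an N3-C4 bond order of 2.60. The path has a single stage, and this is an early transition state.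

Which pairing of frontier orbitals lies closer in energy? The gap from the HOMO of partner B to the LUMO of partner A at B3LYP-D3(BJ)/def2-SVP, 7.1 eV, is larger than the gap from the HOMO of partner A to the LUMO of partner B at B3LYP-D3(BJ)/def2-SVP, 4.4 eV.

Turning to energies, unless something else is named, an energy here is an electronic energy at PBE0-D3(BJ)/def2-SVP on geometries from B3LYP-D3(BJ)/def2-SVP in the gas phase, and a barrier is counted from the complex of the two partners. What does it cost to bend each partner into shape? The electronic distortion energy of partner B at B3LYP-D3(BJ)/def2-SVP in the gas phase, 4.2 kcal/mol, is smaller than that of partner A, 14.3 kcal/mol. Set against these costs stands an electronic interaction energy of -13.0 kcal/mol between the two distorted partners at the transition state at B3LYP-D3(BJ)/def2-SVP in the gas phase. How high is the climb from the complex? The calculation gives a barrier of 12.8 kcal/mol in electronic energy above the complex of the two partners at PBE0-D3(BJ)/def2-SVP//B3LYP-D3(BJ)/def2-SVP in the gas phase. Where does the step end? The path closes with a reaction energy of -87.9 kcal/mol in electronic energy between the minima at the two ends of the path at PBE0-D3(BJ)/def2-SVP//B3LYP-D3(BJ)/def2-SVP in the gas phase. With the geometries unchanged, a better level, ωB97M-V/def2-TZVP, gives this step a reaction energy of -79.8 kcal/mol.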